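What has to be made and what has to be broken in `C[N:6]1[C:9](=[O:1])[C:4](=O)[CH:8]=[C:7]1c1c(F)c(F)c(F)c(F)c1F>>C/[N:6]=[C:7](\c1c(F)c(F)c(F)c(F)c1F)[CH:8]=[C:4]=O.[C-:9]#[O+:1]`?

N6-C9 and C9-C4 are the two bonds that break, and C9 is the atom they share.

The step drawn here, read from left to right, is a loss of carbon monoxide from a pyrrole-2,3-dione to an imidoylketene.

Nothing has to be made between atoms that are apart on the left: every pair bonded on the right is already bonded in the starting molecule. What changes in the remaining bonds is their multiplicity.

The left-hand molecule is a five-membered ring of one nitrogen and four carbons. Its ring runs N6, C9, C4, C8, C7 and back to N6. N6 carries a methyl group. C9 and C4 are neighbouring carbonyl carbons: C9 bears O1, and C4 bears an oxygen that has no label. C8 bears a hydrogen and shares the ring's carbon-carbon double bond with C7. C7 carries a pentafluorophenyl group, a benzene ring with fluorine on each of its five free positions.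

On the right stand two molecules. One is carbon monoxide: C9-O1, a double bond on the left, is a triple bond here, with a formal negative charge on C9 and a formal positive charge on O1. The other is the open-chain imidoylketene. In it, N6-C7 rises to a double bond, C8-C7 drops to a single bond, and C4-C8 rises to a double bond. C4 carries two double bonds, one to C8 and one to its oxygen. N6, with three partners on the left, has two on the right: C7 and its methyl carbon.

Each reaction energy is taken between the separate, relaxed molecules of the two sides; electronic energies in the gas phase are used throughout; one set of geometries, optimised at B3LYP-D3(BJ)/def2-SVP, serves both levels. The reaction energy of this step is 35.3 kcal/mol at B3LYP/def2-SVP, 38.6 kcal/mol at B3LYP-D3(BJ)/def2-SVP; that is a shift of +3.3 kcal/mol. Over 226 counted steps of this class, the shift has a median of +3.9 kcal/mol, eight of ten from +3.4 kcal/mol to +4.2 kcal/mol; among those counted, this step lies under that span. As to a further step of the class, add 3.9 kcal/mol to the value at B3LYP/def2-SVP, and the result estimates its reaction energy at B3LYP-D3(BJ)/def2-SVP; the margin is 0.5 kcal/mol (how far the span above reaches from its median); the margin is on the shift between the two levels alone, not on how accurate either level is. On this step: 35.3 kcal/mol plus 3.9 kcal/mol gives 39.2 kcal/mol, where B3LYP-D3(BJ)/def2-SVP gives 38.6 kcal/mol, a gap of 0.6 kcal/mol, outside the margin. With the geometries unchanged, a better level, ωB97M-V/def2-TZVP, gives this step a reaction energy of +27.8 kcal/mol.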